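The forecaster could see the two drawn structures, the list of bonds that change, and the method and medium of the calculation; it could see no energy, no distance and no bond order. The open-chain reactant `[CH2:4]=[CH:8]/[C:7](C)=[C:3](\C)N` carries an amino group and a methyl group on C3, a further methyl group on C7, and ends in the methylene carbon C4. The product `C[C:7]1=[CH:8][CH2:4][C:3]1(C)N` is a ring of four carbon atoms, C3, C7, C8 and C4. In the labelled reaction `C/[C:7]([CH:8]=[CH2:4])=[C:3](/C)N>>C[C:7]1=[CH:8][CH2:4][C:3]1(C)N` the bond C3-C4 forms. C3-C7 drops to a single bond. C7-C8 rises to a double bond. C8-C4 drops to a single bond. No drawn bond is lost entirely.

The forecaster reasoned that closing an open chain to a small ring should cost energy, and that the barrier would have to cover this cost as well as the twisting of the two chain ends. It expected the amino group on C3 to take something off the barrier, and it expected the two groups on C3 to give part of that back. The barrier should therefore stay high in the forecaster's view. The forecaster argued that a closure which costs energy should have a transition state like the ring. It expected the distance between C3 and C4 to be contracted accordingly at that point.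

The calculation locates a saddle point in which the reacting atoms form a ring of four, with a single imaginary frequency of 458i cm-1, and the path runs in one stage. The new bond is the natural place to look: the saddle point shows a C3-C4 distance of 2.20 Å at the transition state, and the closed ring has a C3-C4 distance of 1.59 Å at the product end of the path. On the meaning of the next quantities, the bond orders are of Wiberg's kind, in the IAO basis and the charges are IAO charges, at B3LYP-D3(BJ)/def2-SVP. The calculation gives C3-C4 with a bond order of 0.49 at the transition state, and C3-C4 has covered 48% of the way to its product bond order. Along the carbon skeleton of the open chain the calculation gives C3-C7 with a bond order of 1.18, C7-C8 with a bond order of 1.59 and C8-C4 with a bond order of 1.33. The two carbon atoms that join can also be followed by their charges. At the start the calculation gives a charge of 0.13 e on C3 at the reactant end of the path and a charge of -0.32 e on C4. At the saddle point it gives a charge of 0.16 e on C3 at the transition state and a charge of -0.36 e on C4.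

The energies need a convention: unless something else is named, an energy here is an electronic energy at ωB97M-V/def2-TZVP on geometries from B3LYP-D3(BJ)/def2-SVP in the gas phase, and a barrier is counted from the minimum at the reactant end of the path. For the climb the calculation gives a barrier of 37.9 kcal/mol in electronic energy above the minimum at the reactant end of the path at ωB97M-V/def2-TZVP//B3LYP-D3(BJ)/def2-SVP in the gas phase. For the ring against the open chain it gives a reaction energy of 6.9 kcal/mol in electronic energy between the minima at the two ends of the path at ωB97M-V/def2-TZVP//B3LYP-D3(BJ)/def2-SVP in the gas phase.

The guesses can now be taken one by one. On the height of the climb, the blind forecast of 40.0 kcal/mol for the barrier in electronic energy above the minimum at the reactant end of the path at ωB97M-V/def2-TZVP//B3LYP-D3(BJ)/def2-SVP in the gas phase came out 2.1 kcal/mol too high. On the forming bond, the blind forecast of 2.12 Å for C3-C4 at the transition state came out 0.08 Å too short, which counts as a hit. On the place of the saddle point along the path, the blind forecast that the transition state would be late does not hold: the transition state is central.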